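The bonds to be made and broken between the labelled atoms can be read from the drawn reaction, `CO[C:5](C)=[C:1]=O.C1C[CH:4]=[CH:9]1>>CO[C@:5]1(C)[C:1](=O)[C@H:9]2CC[C@@H:4]12`. The step drawn here, read from left to right, is a [2+2] cycloaddition of a ketene with an alkene to a cyclobutanone. The first molecule, `CO[C:5](C)=[C:1]=O`, is the ketene: the oxygen, C1 and C5 form a chain joined by two adjacent double bonds, with C1 in the middle. C1 bears no hydrogen and no other substituent. C5 bears a methoxy group, attached through its oxygen, and a methyl group. The second molecule, `[CH:4]1=[CH:9]CC1`, is cyclobutene, a four-membered ring of carbon atoms. C4 and C9 are joined by the ring's double bond, and each bears one hydrogen; the other two ring atoms are methylene groups, which form a two-carbon bridge between C4 and C9. Both molecules are neutral, and neither carries a formal charge on any atom. Two bonds form: C5-C4 and C1-C9. Each joins a carbon of the ketene to a carbon of the alkene. Neither of the drawn molecules loses an atom or a group in the step. C5-C1 drops to a single bond, and C9-C4 drops to a single bond. The double bond between C1 and its oxygen remains as drawn. The product, `CO[C@:5]1(C)[C:1](=O)[C@H:9]2CC[C@H:4]21`, contains a new four-membered ring made up of C1, C5, C4 and C9, and this ring shares C9-C4 with the original ring. C1 is now a ketone carbon within the new ring, and C5 is a ring carbon bearing the methoxy and methyl groups. The product is drawn with a defined configuration at C5, C4 and C9. In this class two molecules meet at the saddle point; level, geometries and harmonic frequencies: B3LYP-D3(BJ)/def2-SVP, gas phase; both barriers count from the separated molecules. Zero-point energy is what a molecule's vibrations keep at absolute zero; a barrier takes in its change from starting point to saddle point. This reaction's barrier: 3.8 kcal/mol in electronic energy, 5.1 kcal/mol with zero-point energy; the correction is +1.3 kcal/mol. Over 86 counted reactions of the class: a median of +1.4 kcal/mol, +0.9 kcal/mol to +1.9 kcal/mol for four in five. What to try on a further reaction of the class: add 1.4 kcal/mol, allow a margin of 0.5 kcal/mol; at least four cases in five stayed inside that. Here: 5.2 kcal/mol by the sum, 5.1 kcal/mol by the calculation: 0.1 kcal/mol apart, inside the margin.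

How often such an estimate holds was counted on some computed cases of the class; for further cases it may hold less often.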